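A: Begin with what the forecaster could see. It had the drawn reactant `CC1(C)O[C:9]12[O:2][C:8](N)=[CH:1]2`, the two products `CC1(C)O[C:9]1=[O:2]` and `N[C:8]#[CH:1]`, the list of bonds that change, and the method. It saw no energy, no length and no bond order from the calculation.

B: Then read the structures to me as drawn.

A: The reactant has two rings that share the atom C9. One is a three-membered ring with an oxygen and the carbon that bears two methyl groups. The other is a four-membered ring made of C9, O2, C8 and C1, and C8 carries the amino group. C9-C1 breaks and C8-O2 breaks. C9-O2 rises to a double bond, and the link between C8 and C1 goes from double to triple as drawn.

B: So the four-membered ring splits into two pieces of two atoms each. What did the forecaster make of that?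

A: The forecaster reasoned that an evenly paced splitting of such a ring would be poor. It expected one of the two bonds to run ahead of the other. The forecaster thought that the amino group on C8 would steady positive character there as C8-O2 stretched. It pictured O2 as taking up negative character next to C9, from where it could then push C1 out.

B: And the geometry that it drew from this?

A: The forecaster expected C8-O2 to be stretched beyond a normal single bond at the saddle point. It expected C9-C1 to be stretched by a smaller amount.

B: What about the height of the barrier?

A: The forecaster argued that opening the four-membered ring and making a carbonyl group should help. It also thought that both products would be high in energy, so that the reaction should not release much. The forecaster judged that the amino group would ease the cleavage of C8-O2, and it guessed its barrier with that in mind.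

B: And the place of the saddle point along the path?

A: The forecaster reasoned that one bond would be largely broken and the other hardly touched, with the carbonyl group only partly made. Averaging these, it guessed a central transition state.

B: Now the calculation. Start with the geometry, the bond to oxygen to begin with.

A: The path starts from a C8-O2 distance of 1.38 Å at the reactant end of the path, and the optimised saddle point has a C8-O2 distance of 2.47 Å at the transition state. On that length, the forecast of 2.05 Å for C8-O2 was 0.42 Å too short.

B: And the carbon-carbon bond of the ring?

A: It starts from a C9-C1 distance of 1.49 Å at the reactant end of the path and arrives at a C9-C1 distance of 1.56 Å at the transition state. The forecast of 1.75 Å for C9-C1 was 0.19 Å too long.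

B: What moves in the imaginary mode?

A: The saddle point has a single imaginary frequency of 430i cm-1, and C8-O2 makes up 83% of the stretching of the two breaking bonds in the imaginary mode.

B: Lengths are one measure. How far have the bonds come electronically?

A: A convention is needed here: by bond order is meant the Wiberg bond order in the IAO basis, by charge the IAO charge, at B3LYP-D3(BJ)/def2-SVP. With that, C8-O2 stands at 93% of its change in bond order at the transition state, while C9-C1 stands at 19% of its change in bond order. The ring bond C9-O2 shows a C9-O2 bond order of 1.37, and its neighbour across the ring shows a C8-C1 bond order of 1.94.

B: Does the path have a pause between the two cleavages?

A: Along the path the bonds change in one stage, and along the path C9-C1 lags behind C8-O2.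

B: And the average over the two breaking bonds?

A: On average the two breaking bonds stand at 56% of their change in bond order at the transition state. Regarding the position of the saddle point, the blind forecast that the transition state would be central holds: this is a central transition state.

B: Do the charges move on oxygen?

A: O2 goes from a charge of -0.41 e on O2 at the reactant end of the path to a charge of -0.68 e on O2 at the transition state. C8 goes from a charge of 0.34 e on C8 at the reactant end of the path to a charge of 0.24 e on C8 at the transition state.

B: Then the energies. Under which convention?

A: For the energies, what follows is electronic energy at ωB97M-V/def2-TZVP on geometries from B3LYP-D3(BJ)/def2-SVP in the gas phase wherever nothing else is named, with each barrier counted from the minimum at the reactant end of the path. The two ends of the path are separated by a reaction energy in electronic energy between the minima at the two ends of the path at ωB97M-V/def2-TZVP//B3LYP-D3(BJ)/def2-SVP in the gas phase that comes to 15.2 kcal/mol.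

B: How high is the saddle point, and do the functionals differ?

A: One functional gives a barrier in electronic energy above the minimum at the reactant end of the path at B3LYP-D3(BJ)/def2-SVP in the gas phase that comes to 49.0 kcal/mol. A second gives a barrier in electronic energy above the minimum at the reactant end of the path at M06-2X/def2-TZVP//B3LYP-D3(BJ)/def2-SVP in the gas phase that comes to 51.0 kcal/mol. The third yields a barrier in electronic energy above the minimum at the reactant end of the path at ωB97M-V/def2-TZVP//B3LYP-D3(BJ)/def2-SVP in the gas phase that comes to 51.2 kcal/mol. For this height, the blind forecast of 29.0 kcal/mol for the barrier in electronic energy above the minimum at the reactant end of the path at ωB97M-V/def2-TZVP//B3LYP-D3(BJ)/def2-SVP in the gas phase was 22.2 kcal/mol too low.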